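`CN1[CH2:5][C:2](Br)=[C:8](C)[CH2:3]1>>Cn1[cH:5][c:2](Br)[c:8](C)[cH:3]1.[H][H]`

`CN1[CH2:5][C:2](c2ccc([N+](=O)[O-])cc2)=[C:8](C)[CH2:3]1>>Cn1[cH:5][c:2](-c2ccc([N+](=O)[O-])cc2)[c:8](C)[cH:3]1.[H][H]`

The pair shown is made of two reactions of a single class: from left to right as drawn, a loss of dihydrogen from a five-membered ring (a 1,4-elimination across the ring) each time.

Both reactions are built on the same ring of five atoms: a nitrogen bearing a methyl group, C5 and C3 as its two ring neighbours, and C2 and C8 completing the ring, with a methyl group on C8. The left-hand side of each reaction is one molecule, in which H5 stands on C5, H3 stands on C3, and C2-C8 is the double bond of the ring. The right-hand side is two molecules: the ring, now with a double bond on each side of the nitrogen, and dihydrogen. The bond H5-H3 is new on the right-hand side. H5-C5 and C3-H3 are gone. Within the ring, C5-C2 and C8-C3 rise to double bonds, and C2-C8 drops to a single bond.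

The one group that is changed stands on C2. The bromo member has a bromine atom there; the 4-nitrophenyl member has a benzene ring joined through one of its carbons, with the nitro group on the ring carbon opposite that point of attachment. On each side of each reaction, the group therefore sits on an atom whose ring bonds change. That atom is next to C5, and C8 stands between it and C3. The nitro group of the 4-nitrophenyl member is further off, separated from C2 by the benzene ring.

One definition serves both members: right-hand side less left-hand side, taken between the separate, relaxed molecules of the two sides; what is compared throughout is the reaction energy at B3LYP-D3(BJ)/def2-SVP in the gas phase; the structures of reactants and products were optimised once, at B3LYP-D3(BJ)/def2-SVP, and their harmonic frequencies come from that level too; a difference of 1.0 kcal/mol or less is too close to call; above that, the lower reaction energy is the more negative or less positive one; each free energy is that of ideal gases at 1 atm and 298.15 K; two product molecules have more free motion than the one reactant had, and only the free energy counts that gain of entropy.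

In electronic energy, 7.7 kcal/mol is computed as the reaction energy of the bromo member, 5.0 kcal/mol as that of the 4-nitrophenyl member: a difference of 2.7 kcal/mol, and the 4-nitrophenyl member lies lower.

In free energy the reaction energy of the bromo member is -7.3 kcal/mol and that of the 4-nitrophenyl member -9.7 kcal/mol; the two differ by 2.4 kcal/mol, with the 4-nitrophenyl member the lower.

The difference, the 4-nitrophenyl member's reaction energy less the bromo member's, is itself a reaction energy: that of a formal exchange, the 4-nitrophenyl member's reaction run forwards and the bromo member's run backwards.

The bromo member's reaction energy shifts by -15.0 kcal/mol between electronic energy and free energy; the 4-nitrophenyl member's shifts by -14.7 kcal/mol; the difference was -2.7 kcal/mol and becomes -2.4 kcal/mol: a change of 0.3 kcal/mol.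

Within the class (213 counted pairs from 178 reactions), a reaction energy shifts by 14.7 kcal/mol in the median, a difference by 0.2 kcal/mol (sizes only); eight in ten differences change by 0.4 kcal/mol at most; of 88 pairs with a lower member in electronic energy, that member is still the lower in free energy in 74, the other one in none, and the call is too close in 14; this pair is part of that count.

For a pair of the class that was not counted, the difference in electronic energy serves as the estimate in free energy, to within 0.4 kcal/mol eight times out of ten; in 74 of the 88 ranked pairs the lower member stays the same; the 0.2 kcal/mol of a difference compares with 14.7 kcal/mol for a reaction energy on its own: at least double; whether the harmonic treatment is right in itself, these counts do not say.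

In this pair the difference changes by 0.3 kcal/mol, within the rule's 0.4 kcal/mol; the ranking is the same both times: the 4-nitrophenyl member lies lower in electronic energy and in free energy.

How often such an estimate holds was counted on some computed cases of the class; for further cases it may hold less often.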